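`CN(C)C(=O)[CH:1]=[N+:7]=[N-:9].CCO[C:8]#[CH:5]`

In the diazo compound the dimethylamide group sits on C1 through its carbonyl carbon, and C1 carries one hydrogen beside it; C1 is bonded to N7, and N7 to the terminal atom N9. In the alkyne the ethoxy group sits on C8 through its oxygen, while the other alkyne carbon, C5, carries a hydrogen. Each reacting molecule thus brings one substituent to the reaction. The carbonyl oxygen and the two methyl groups of the amide take no part in the bonds that change, and the ethyl part of the ethoxy group stands outside them as well. The reaction as drawn is `CN(C)C(=O)[CH:1]=[N+:7]=[N-:9].CCO[C:8]#[CH:5]>>CCO[C:8]1=[CH:5][C@@H:1](C(=O)N(C)C)[N:7]=[N:9]1`. As drawn, from left to right, this step is a 1,3-dipolar cycloaddition of a diazo compound to an alkyne.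

Two bonds form, C1-C5 and N9-C8, and they close a ring of five atoms in the drawn product: C1, C5, C8, N9 and N7. The ethoxy group stands on C8, next to N9 in the ring, and the dimethylamide group on C1, next to N7, with C5 and its hydrogen between C1 and C8. C1-N7 drops to a single bond. C5-C8 is drawn as a triple bond in the alkyne and as a double bond in the ring.

For the energies that come next, unless something else is named, barriers are counted from the complex of the two partners and given in electronic energy, in the gas phase, at B3LYP-D3(BJ)/def2-SVP. By bond order is meant the Wiberg bond order in the IAO basis, by charge the IAO charge. The pairs to watch on the climb are C1 with C5 and N9 with C8. For these atoms, once 25% of the stretch of the path in which the bonds change lies behind, the electronic energy at B3LYP-D3(BJ)/def2-SVP in the gas phase has come to 21.5 kcal/mol above the complex of the two partners; C1-C5 measures 2.23 Å (bond order 0.28), N9-C8 measures 2.41 Å (0.21).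

Where does the transition state lie? The transition state is reached at 26% of the stretch of the path in which the bonds change. In the optimised structure at that point the reacting atoms form a ring of five atoms, and the arrangement is s-trans: the non-reacting carbonyl group on C1 has its oxygen on the side of its bond to C1 away from the double bond C1-N7. How far have the two forming bonds changed there? The two forming bonds have made 25% of their change in bond order at the transition state, on average: by that measure (under 40% early, over 60% late) it is early; where it lies on the way, in per cent of the stretch, is another measure.

How high does the transition state stand? The calculation arrives at a barrier that comes to 21.6 kcal/mol above the complex of the two partners, in electronic energy at B3LYP-D3(BJ)/def2-SVP in the gas phase. Beside it stands a barrier that comes to 24.5 kcal/mol above the complex of the two partners, in electronic energy at ωB97M-V/def2-TZVP//B3LYP-D3(BJ)/def2-SVP in the gas phase. The path runs in one stage.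

Then, with the eyes on C1-C5 and N9-C8, once 97% of the stretch of the path in which the bonds change lies behind, the electronic energy at B3LYP-D3(BJ)/def2-SVP in the gas phase has come to 42.9 kcal/mol below the complex of the two partners; C1-C5 measures 1.52 Å (bond order 1.00), N9-C8 measures 1.57 Å (0.97). The path goes on beyond the point at 97% of that stretch: the energy there is still 8.8 kcal/mol above the minimum at the product end of the path. Overall the calculation finds a reaction energy that comes to -51.7 kcal/mol between the minima at the two ends of the path, in electronic energy at B3LYP-D3(BJ)/def2-SVP in the gas phase.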